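What barrier does the calculation find for `Fc1ccc([C:1]#[N+:8][O-:5])cc1.C/[CH:2]=[CH:7]/Br>>C[C@@H:2]1[O:5][N:8]=[C:1](c2ccc(F)cc2)[C@H:7]1Br`, and how far does that figure differ from one setting of the calculation to another?

Start with the ring of five reacting atoms at the saddle point: C1, N8, O5, C2 and C7. Three of them come from the nitrile oxide `[O-:5][N+:8]#[C:1]c1ccc(F)cc1`, a chain of carbon, nitrogen and oxygen. C1 carries the fluorinated benzene ring and is triple-bonded to N8, and N8 carries O5. As drawn, N8 bears a formal plus charge and O5 a formal minus charge. The other two atoms come from the alkene `C/[CH:2]=[CH:7]/Br`. C2 carries the methyl group, C7 carries the bromine, and a double bond joins them. The methyl group and the bromine are drawn trans across that double bond.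

Now walk round. The chain ends in C1 and O5, and the two alkene carbons bridge those ends. Which carbon goes to which end? The drawn product answers that. C1 is joined to C7, the carbon with the bromine, and O5 is joined to C2, the carbon with the methyl group. So C1-C7 and O5-C2 are the two new bonds, and both form in the same step. C1-N8 drops to a double bond. C7-C2 drops to a single bond. The drawn product carries neither formal charge. Its ring holds O5, N8, C1, C7 and C2, with the fluorinated benzene ring on C1, the bromine on C7 and the methyl group on C2. C2 and C7 are the two stereocentres of the product as drawn. The carbon-bromine bond and the carbon-fluorine bond are untouched in this step.

How high, then, is the barrier to this ring closure?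

Each number in a solvent rests on single points at the gas-phase geometries, in electronic energy at B3LYP-D3(BJ)/def2-SVP, and is set against the gas phase; the barrier is counted from the complex of the two partners; up to 0.5 kcal/mol counts as about the same. The calculation finds a barrier of 16.8 kcal/mol in the gas phase. With the conductor-like model, acetonitrile raises the barrier by 0.2 kcal/mol; toluene raises it by 0.1 kcal/mol: both count as about the same as in the gas phase. With SMD, acetonitrile raises the barrier by 0.1 kcal/mol; toluene raises it by 0.5 kcal/mol: both count as about the same as in the gas phase. Which of the two continuum models is used, the conductor-like one or SMD, moves the barrier by no more than 0.5 kcal/mol for either solvent. The charges are IAO charges. The labelled atoms are C1, N8, O5, C2 and C7 as drawn in the reaction, and at them C1-C7 and O5-C2 form, C1-N8 drops to a double bond, C7-C2 drops to a single bond, and O5-N8 is drawn single on both sides. The labelled atoms bear 0.17 e less charge, whatever its sign, at the transition state than at the reactant end of the path. In every 100 steps computed alike whose labelled atoms bear over 0.10 e less charge, signs aside, at the transition state, acetonitrile in the conductor-like model lowers the barrier in 31, raises it in 33 and leaves it about the same in 36: this step belongs to the 36 with about the same barrier; in SMD acetonitrile leaves this step's barrier about the same.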